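Start with the drawing, the one thing here that needs no trust: `C[Si](C)(C)O/[CH:5]=[CH:2]/[O:4][CH2:9]/[CH:8]=[CH:7]\C`. C5 carries the trimethylsilyloxy group and is double-bonded to C2. C2 is bound to the ether oxygen O4, O4 to the methylene carbon C9, and C9 to C8, which is double-bonded to C7. C7 carries a methyl group. The two double bonds are drawn differently: the silyloxy group and O4 stand trans across the C5-C2 double bond, while the methyl group and C9 stand cis across the C8-C7 double bond.

What has to change? The reaction as drawn says it: `C[Si](C)(C)O/[CH:5]=[CH:2]/[O:4][CH2:9]/[CH:8]=[CH:7]\C>>C[Si](C)(C)O[C@H:5]([C@@H:7](C)[CH:8]=[CH2:9])[CH:2]=[O:4]`. C5-C7 forms and O4-C9 breaks. C2-O4 and C9-C8 each rise to a double bond, and C5-C2 and C8-C7 each drop to a single bond. C2 ends up as an aldehyde carbon, and C7 ends up carrying a vinyl group beside its methyl group.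

If the bonds are the same on both paths, what separates the paths at all? Their names do. At the saddle point of one, the six ring atoms lie roughly as in the chair form of cyclohexane, and at that of the other roughly as in the boat form. The chair path ends at `[CH2:9]=[CH:8][C@@H:7](C)[C@H:5]([CH:2]=[O:4])O[Si](C)(C)C` and the boat path at `[CH2:9]=[CH:8][C@H:7](C)[C@H:5]([CH:2]=[O:4])O[Si](C)(C)C`. The two products are drawn with opposite configuration at C7 and the same configuration at C5.

Which fork should have the smaller barrier? From the structures alone, the forecaster reasoned that the chair would stay staggered around its perimeter. It reasoned that the boat would carry an eclipsing penalty. The forecaster expected that the methyl group on the cis alkene would have to sit pseudoaxial in the chair and would trim that advantage. The forecaster judged that the eclipsing penalty would outweigh the cost of that one methyl group. The forecaster expected that the chair path would have the lower barrier, and that the margin would be moderate.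

What follows is electronic energy at ωB97M-V/def2-TZVP on geometries from B3LYP-D3(BJ)/def2-SVP in the gas phase, with each barrier counted from the reactant at its lowest located minimum, wherever nothing else is named. The blind forecast that the chair path would have the lower barrier holds: the barrier in electronic energy above the reactant at its lowest located minimum at ωB97M-V/def2-TZVP//B3LYP-D3(BJ)/def2-SVP in the gas phase on the chair path, 28.7 kcal/mol, is lower than that on the boat path, 33.8 kcal/mol. On the margin: the blind forecast of 2.5 kcal/mol for the gap by which the chair path would lie below the other, both barriers taken in electronic energy above the reactant at its lowest located minimum at ωB97M-V/def2-TZVP//B3LYP-D3(BJ)/def2-SVP in the gas phase, came out 2.6 kcal/mol too small.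

What does that leave between the two paths? The chair path is favoured over the boat path, of the paths computed, and the barrier in electronic energy above the reactant at its lowest located minimum at ωB97M-V/def2-TZVP//B3LYP-D3(BJ)/def2-SVP in the gas phase of the boat path lies 5.1 kcal/mol above that of the chair path.

The next thing to know is how the two end points compare. The reaction energy in electronic energy between the reactant and the product, each at its lowest located minimum at ωB97M-V/def2-TZVP//B3LYP-D3(BJ)/def2-SVP in the gas phase on the boat path, -21.6 kcal/mol, is lower than that on the chair path, -20.3 kcal/mol.

Energies leave open what the atoms are doing at the top of each path. How far along is each saddle point? Charges are IAO charges and bond orders are Wiberg bond orders in the IAO basis, at B3LYP-D3(BJ)/def2-SVP. The transition state is central in both paths.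

Does the forming bond keep pace with the breaking one? At the chair transition state, O4-C9 is further along than C5-C7, and at the boat transition state, C5-C7 is less advanced than O4-C9. One measure puts that question on a single scale for both paths: the synchronicity at the boat transition state, 0.52, is smaller than that at the chair transition state, 0.63.

Two further candidates remain, the progress of the bonds and the charges on the reacting atoms. The two paths are about the same in the mean share of their change in bond order that the two forming and breaking bonds have made, the charge on C5, the charge on O4, the charge on C9 and the charge on C7, all at the transition state.

A last question: does the ordering hang on the method? The method that supplied the geometries has its own pair of barriers, and the barrier in electronic energy above the reactant at its lowest located minimum at B3LYP-D3(BJ)/def2-SVP in the gas phase on the boat path, 26.1 kcal/mol, is higher than that on the chair path, 21.9 kcal/mol.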